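`c1cc([C+]([CH:3]=[CH2:1])[CH:8]=[CH2:9])co1>>c1cc(C2=[CH:8][CH2:9][CH2:1][CH+:3]2)co1`

`CC(C)[C+]([CH:3]=[CH2:1])[CH:8]=[CH2:9]>>CC(C)C1=[CH:8][CH2:9][CH2:1][CH+:3]1`

As drawn, from left to right, either reaction is a 4 pi electrocyclic ring closure of a pentadienyl cation.

The five-carbon cationic chain stays the same in the 3-furyl member and the isopropyl member. Its central carbon carries the formal positive charge and two vinyl arms: in one arm C3 is double-bonded to C1, and in the other C8 is double-bonded to C9. The terminal carbons C1 and C9 are joined as C1-C9 forms. In the same step, C1-C3 drops to a single bond and C8-C9 drops to a single bond. No bond breaks as drawn. In the product, the bond from the central carbon to C8 is drawn double, and the formal positive charge is drawn on C3. The one group that differs stands on the central carbon: the 3-furyl group, a furan ring joined through a ring carbon, in the 3-furyl member, and an isopropyl group joined through its branching carbon in the isopropyl member. This attachment point is next to C3 and C8, and it is neither end of the new bond. Each product is a five-membered carbon ring with one double bond and a positive charge. Its ring atoms are the central carbon, C8, C9, C1 and C3, and the varied group remains on the central carbon.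

Two barriers that lie 1.0 kcal/mol or less apart count as too close to call; both members' barriers are counted from the reactant at its lowest located minimum; both kinds of energy rest on the geometries computed at B3LYP-D3(BJ)/def2-SVP, and the harmonic frequencies are computed there too; all barriers here come from one level, B3LYP-D3(BJ)/def2-SVP, in the gas phase; the zero-point-corrected energy is the electronic energy plus the zero-point energy of the harmonic vibrations.

For the 3-furyl member the barrier in electronic energy is 16.1 kcal/mol, for the isopropyl member it is 9.0 kcal/mol; the isopropyl member's is the lower by 7.1 kcal/mol.

The 3-furyl member comes to a barrier of 15.4 kcal/mol in the zero-point-corrected energy, the isopropyl member to one of 8.5 kcal/mol, a gap of 6.9 kcal/mol with the isopropyl member as the lower.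

The change from electronic energy to the zero-point-corrected energy moves the 3-furyl member's barrier by -0.7 kcal/mol and the isopropyl member's by -0.5 kcal/mol; the gap, the isopropyl member's barrier less the 3-furyl member's, goes from -7.1 kcal/mol to -6.9 kcal/mol: a move of 0.2 kcal/mol.

Among 45 counted pairs that 32 reactions of the class form, a barrier's move has a median size of 0.6 kcal/mol, a gap's move one of 0.1 kcal/mol, and eight of ten gaps move by no more than 0.2 kcal/mol; the order that is called in electronic energy, in 40 pairs, stands in the zero-point-corrected energy in 40, is turned round in none and is too close to call in none; this pair is one of those counted.

For a further pair of this class, what the gap is in electronic energy serves as the estimate in the zero-point-corrected energy, and eight of ten stay within 0.2 kcal/mol of that; against a gap's 0.1 kcal/mol, a barrier's own median move is 0.6 kcal/mol: twice as much or more; what is counted is what the change of the kind of energy does to a pair's gap, not the error of the harmonic treatment.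

This pair's own move of the gap, 0.2 kcal/mol, lies within the 0.2 kcal/mol that covers eight cases of ten; the pair's order holds: the isopropyl member has the lower barrier in electronic energy and in the zero-point-corrected energy.

How often such an estimate holds was counted on some computed cases of the class; for further cases it may hold less often.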